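What can I read off this step from its structures alone?

Look at the groups on the reacting atoms in the reaction as drawn: `C[N-:1][N+:5]#[C:7]C(F)(F)F.C[C@@H](C(F)(F)F)[CH:9]=[O:8]>>C[C@@H](C(F)(F)F)[C@@H:9]1[N:1](C)[N:5]=[C:7](C(F)(F)F)[O:8]1`. The step drawn here, read from left to right, is a 1,3-dipolar cycloaddition of a nitrile imine to a carbonyl group. The nitrile imine is `C[N-:1][N+:5]#[C:7]C(F)(F)F`, a chain of three atoms: N1, N5 and C7. N1 is the terminal nitrogen, and it carries a methyl group and the formal negative charge. N5, in the middle of the chain, carries the formal positive charge and has no substituent of its own. It is joined to C7 by a triple bond, and C7 carries a trifluoromethyl group. The carbonyl compound is `C[C@H]([CH:9]=[O:8])C(F)(F)F`. Its carbonyl group joins C9 to O8 by a double bond. C9 carries one hydrogen and is attached to a stereocentre, a carbon bearing a methyl group, a trifluoromethyl group and a hydrogen. That carbon stands next to the reacting atoms, and its configuration as drawn is the same on both sides of the arrow.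

Now the bonds. Two new bonds form, C7-O8 and N1-C9, joining the two ends of the chain to the two ends of the carbonyl group. C7-N5 drops to a double bond. O8-C9 drops to a single bond. The product is `C[C@H]([C@H:9]1[O:8][C:7](C(F)(F)F)=[N:5][N:1]1C)C(F)(F)F`, with a new five-membered ring of O8, C7, N5, N1 and C9 and no formal charges. In it C9 is a new stereocentre, bearing a hydrogen, O8, N1 and the side chain.

Counted from the separated molecules: electronic energies, gas phase, geometries from B3LYP-D3(BJ)/def2-SVP throughout. -7.1 kcal/mol: by so much this step's barrier moves from B3LYP/def2-SVP, 9.1 kcal/mol, to B3LYP-D3(BJ)/def2-SVP, 2.0 kcal/mol. Of its class 44 steps are computed alike: for them that move has a median of -6.7 kcal/mol, and eight of ten lie between -8.0 kcal/mol and -4.9 kcal/mol: this step lies inside that span. A next step of this class computed alike: its barrier at B3LYP/def2-SVP plus the class's median, give or take 1.8 kcal/mol, is what to expect at B3LYP-D3(BJ)/def2-SVP: it held in eight of ten or more of these steps. For this step too the sum came within the allowance: 2.4 kcal/mol, 0.4 kcal/mol from its barrier at B3LYP-D3(BJ)/def2-SVP; without the median added the miss is 7.1 kcal/mol; this step is itself among the 44 steps counted.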